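Student: How high is the barrier for moving the ethyl group from carbon to nitrogen in this molecule, and what does the transition state look like?

Let us begin with what a forecaster had in hand. It saw the two drawn structures, the list of bonds that change, and the method that was going to be used. It saw no energy, no distance and no bond order from the calculation.

The structures themselves are quickly read. The reactant is `[H]/N=[C:2](/[C:1](N)=[N:9]/N)[CH2:4]C` and the product is `C[CH2:4][N:9](N)[C:1](N)=[C:2]=N`. C4 is the methylene carbon of the ethyl group. In the reactant it is attached to C2, the carbon that carries the imine nitrogen. C2 is joined to C1, which bears an amino group, and C1 is joined to N9, which bears a further amino group. In the product C4 is attached to N9. So C4-C2 breaks and C4-N9 forms, while C1 stays between the two ends. On paper C1-C2 rises to a double bond and C1-N9 drops to a single bond. The reacting atoms C4, C2, C1 and N9 make a ring of four atoms at the saddle point.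

From this the forecaster reasoned that a saturated carbon would have to be partly bonded to both ends at once. It reasoned that C4 has neither a lone pair nor a pi system to offer, so that the overlap in the bridge should be poor and the shift costly. The nitrogen substituents on C1 were expected to help, but the forecaster thought that this help would not change the cost by a great deal. The forecaster judged that the product should lie above the reactant, so that the saddle point should not come early. Against this it reasoned that the bridging demand would be symmetric, and it concluded that the saddle point would be central. For the geometry it pictured C4 roughly midway between its two partners. The new bond to nitrogen was expected to be the shorter of the two stretched contacts, since the forecaster thought of nitrogen as the smaller partner.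

Now to the computed geometry, starting with the new bond. The optimised saddle point has a C4-N9 distance of 2.07 Å at the transition state. The forecast of 2.05 Å for C4-N9 was 0.02 Å too short, which counts as a hit. The old bond starts from a C4-C2 distance of 1.51 Å at the reactant end of the path, and in the saddle point structure we meet a C4-C2 distance of 2.38 Å at the transition state. On this distance, the forecast of 2.15 Å for C4-C2 was 0.23 Å too short.

The next question is how far each bond has come, and for that one convention is needed: by bond order is meant the Wiberg bond order in the IAO basis, by charge the IAO charge. In these terms C4-N9 has made 43% of its change in bond order at the transition state, and C4-C2 has made 66% of its change in bond order. On average the two forming and breaking bonds stand at 55% of their change in bond order. As for where that places the saddle point, the blind forecast that the transition state would be central holds: the saddle point is central.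

That leaves your question about the height. A word on conventions: unless something else is named, an energy here is an electronic energy at B3LYP-D3(BJ)/def2-SVP in the gas phase, and a barrier is counted from the minimum at the reactant end of the path. The end points of the path are separated by a reaction energy of 43.8 kcal/mol in electronic energy between the minima at the two ends of the path at B3LYP-D3(BJ)/def2-SVP in the gas phase. For the climb itself the calculation finds a barrier in electronic energy above the minimum at the reactant end of the path at B3LYP-D3(BJ)/def2-SVP in the gas phase that comes to 98.0 kcal/mol. The blind forecast of 58.0 kcal/mol for the barrier in electronic energy above the minimum at the reactant end of the path at B3LYP-D3(BJ)/def2-SVP in the gas phase was 40.0 kcal/mol too low.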